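At the reactant end of the path, the left-hand structure of this reaction stands as drawn: `CC/[N:4]=[CH:8]/[CH:2]=[CH:7]\[CH3:1]>>CC[NH:4]/[CH:8]=[CH:2]\[CH:7]=[CH2:1]`. Reading along the chain on the left, C1 is a methyl carbon that carries H1 and is joined to C7. C7 is double-bonded to C2, C2 is joined by a single bond to C8, C8 is double-bonded to N4, and N4 carries the ethyl group. On the right, N4 holds the former H1 as well as the ethyl group, C8 is double-bonded to C2, and C7 is double-bonded to the methylene end C1.

The step drawn here, read from left to right, is a [1,5] sigmatropic shift of hydrogen from a methyl group, cis to the imine carbon and facing the lone pair of nitrogen, to the nitrogen of a 1-azadiene, giving a dienamine.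

Which bonds must change? Comparing the two drawings atom by atom settles this. H1-C1 breaks and H1-N4 forms. C1-C7 rises to a double bond. C2-C8 rises to a double bond. C7-C2 drops to a single bond. C8-N4 drops to a single bond. The hydrogen H1 is the one atom that changes its partner, and every other atom of the chain keeps its neighbours.

The questions that remain concern the energy and the bonds to H1. Throughout, the level is B3LYP-D3(BJ)/def2-SVP in the gas phase, the energies are given in electronic energy and a barrier is counted from the minimum at the reactant end of the path, unless something else is named. Likewise, by bond order is meant the Wiberg bond order in the IAO basis.

Take H1 on the way up, between C1 and N4. How far does it stand from each of the two atoms, and how high is the energy at such a point? Once 26% of the stretch of the path in which the bonds change lies behind, the electronic energy at B3LYP-D3(BJ)/def2-SVP in the gas phase has come to 18.2 kcal/mol above the minimum at the reactant end of the path; H1-N4 measures 1.61 Å (bond order 0.16), H1-C1 measures 1.16 Å (0.75).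

Where does the transition state lie? The transition state comes at 44% of the stretch of the path in which the bonds change.

How far have H1-N4 and H1-C1 changed at that saddle point? The two forming and breaking bonds have made 51% of their change in bond order at the transition state, on average: by that measure (under 40% early, over 60% late) it is central; where it lies on the way, in per cent of the stretch, is another measure.

How high is the saddle point itself? The climb comes out as a 26.1 kcal/mol barrier at B3LYP-D3(BJ)/def2-SVP in the gas phase, in electronic energy, above the minimum at the reactant end of the path, with a 29.5 kcal/mol barrier at ωB97M-V/def2-TZVP//B3LYP-D3(BJ)/def2-SVP in the gas phase, in electronic energy, above the minimum at the reactant end of the path beside it.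

Now look at H1 again, this time on the far side of the saddle point, with N4 and C1 as its two neighbours. What do H1-N4 and H1-C1 measure there, and what is the energy? Once 72% of the stretch of the path in which the bonds change lies behind, the electronic energy at B3LYP-D3(BJ)/def2-SVP in the gas phase has come to 14.2 kcal/mol above the minimum at the reactant end of the path; H1-N4 measures 1.04 Å (bond order 0.78), H1-C1 measures 1.76 Å (0.10).

The path goes on beyond the point at 72% of that stretch: the energy there is still 12.2 kcal/mol above the minimum at the product end of the path. The calculation finds a 2.0 kcal/mol reaction energy at B3LYP-D3(BJ)/def2-SVP in the gas phase, in electronic energy, between the minima at the two ends of the path.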